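What does the step `O=[C:1]=[CH:7]F.C1C[CH:9]=[CH:3]1>>O=[C:1]1[C@@H:7](F)[C@H:9]2CC[C@@H:3]12` do to its two molecules, and where does it stand among the counted steps of its class?

As drawn, from left to right, this step is a [2+2] cycloaddition of a ketene with an alkene to a cyclobutanone.

Fluorine and hydrogen sit on C7 of the ketene `O=[C:1]=[CH:7]F`, whose other end, C1, bears the oxygen. The alkene `[CH:9]1=[CH:3]CC1` is cyclobutene: C3 and C9 each carry one hydrogen and each stand next to a ring methylene group, and the two methylene groups are bonded to each other. On the product side stands one molecule, the cyclobutanone `O=[C:1]1[C@@H:7](F)[C@H:9]2CC[C@@H:3]12`. Its new bonds are C7-C9 and C1-C3, which close a four-membered ring of C1, C7, C9 and C3. That ring shares the C3-C9 bond with the four-membered carbon ring of the former alkene. C7-C1 drops to a single bond, and C3-C9 drops to a single bond. In the product, C7, C9 and C3 are drawn as stereocentres, each with one hydrogen.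

Only the level of the energy changes: the geometries are those of B3LYP-D3(BJ)/def2-SVP; the energies are electronic, in the gas phase; each reaction energy is taken between the separate, relaxed molecules of the two sides. This step's reaction energy is -44.2 kcal/mol at M06-2X/def2-TZVP and -46.7 kcal/mol at ωB97M-V/def2-TZVP: the reaction energy shifts by -2.5 kcal/mol. For this class (85 counted steps), the shift has its median at -2.9 kcal/mol; -3.6 kcal/mol to -2.5 kcal/mol holds eight of ten; this step, one of those counted, lies at the upper end of that span. For a further step of this class, take 2.9 kcal/mol off the value at M06-2X/def2-TZVP, and the result estimates its reaction energy at ωB97M-V/def2-TZVP; the margin is 0.7 kcal/mol, as far as that span reaches from the median; the margin tells how well the one level can stand in for the other in this class, not how accurate either is. Worked on this step, -44.2 kcal/mol less 2.9 kcal/mol makes -47.1 kcal/mol; the value computed at ωB97M-V/def2-TZVP is -46.7 kcal/mol; 0.4 kcal/mol apart, inside the margin.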